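The nitro member: `C[C@@:4]12[C@@H]([N+](=O)[O-])C[C@@H:2]([CH:5]=[N:1]1)[N:3]=[N:6]2>>C[C:4]1=[N:1][CH:5]=[CH:2]C[C@@H]1[N+](=O)[O-].[N:3]#[N:6]`. The methoxycarbonyl member: `COC(=O)[C@@H]1C[C@@H:2]2[CH:5]=[N:1][C@@:4]1(C)[N:6]=[N:3]2>>COC(=O)[C@@H]1C[CH:2]=[CH:5][N:1]=[C:4]1C.[N:3]#[N:6]`. Taken from left to right as drawn, each of the two reactions is a retro-Diels-Alder loss of dinitrogen from the bridged adduct of an azine and an alkene or allene.

In the nitro member and the methoxycarbonyl member alike, one molecule stands on the left-hand side and two stand on the right-hand side. The left-hand molecule is a bicycle whose two bridgehead atoms are joined by three bridges of two atoms each. The bridgeheads are C4, which carries a methyl group, and C2. One bridge is the N3-N6 double bond, another is the C5-N1 double bond, and the third is a two-carbon chain: a methylene carbon bonded to C2 and a substituted carbon bonded to C4. The right-hand side holds a six-membered ring and a molecule of dinitrogen. Two bonds are gone there: C4-N6 and N3-C2. C4-N1 rises to a double bond, C2-C5 rises to a double bond, and C5-N1 drops to a single bond. N3-N6, double on the left-hand side, is the triple bond of dinitrogen on the right-hand side. The one changed group is the nitro group of the nitro member and the methoxycarbonyl group of the methoxycarbonyl member. On both sides of each reaction it stands on the substituted carbon, next to C4 and on no atom whose bonds change; the methylene carbon lies between that carbon and C2.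

Which member has the lower, that is the more negative, reaction energy is said only for differences above 1.0 kcal/mol; either member's reaction energy is a difference between the separate, relaxed molecules of the two sides: right-hand side less left-hand side; what is compared throughout is the electronic reaction energy in the gas phase; the structures of reactants and products were optimised once, at B3LYP-D3(BJ)/def2-SVP, and both levels use them. At B3LYP-D3(BJ)/def2-SVP the nitro member shows a reaction energy of -33.0 kcal/mol, the methoxycarbonyl member one of -31.6 kcal/mol, so that the nitro member lies 1.4 kcal/mol lower. For the reaction energy at B3LYP-D3(BJ)/def2-TZVP the calculation returns -38.8 kcal/mol for the nitro member and -37.6 kcal/mol for the methoxycarbonyl member; the nitro member's reaction energy is the lower of the two, by 1.2 kcal/mol. The difference, the methoxycarbonyl member's reaction energy less the nitro member's, is itself a reaction energy: that of a formal exchange, the methoxycarbonyl member's reaction run forwards and the nitro member's run backwards. The step from B3LYP-D3(BJ)/def2-SVP to B3LYP-D3(BJ)/def2-TZVP changes the reaction energy of the nitro member by -5.8 kcal/mol and that of the methoxycarbonyl member by -6.0 kcal/mol: the difference goes from +1.4 kcal/mol to +1.2 kcal/mol, a change of 0.2 kcal/mol. In this class, where 416 pairs of 385 reactions are counted, a reaction energy shifts by 5.7 kcal/mol in the median, a difference by 0.2 kcal/mol (sizes only); eight in ten differences change by 0.5 kcal/mol at most; ranking is possible at B3LYP-D3(BJ)/def2-SVP for 191 pairs: at B3LYP-D3(BJ)/def2-TZVP the ranking comes out the same in 182, opposite in none, too close to call in 9; the pairs counted for the class include this pair. In the case of one more pair from this class, take the difference as it stands at B3LYP-D3(BJ)/def2-SVP and use that value at B3LYP-D3(BJ)/def2-TZVP: eight pairs out of ten stay within 0.5 kcal/mol; the lower member stays the lower in 182 of 191 pairs that can be ranked; one reaction energy alone shifts by 5.7 kcal/mol in the median, at least double the 0.2 kcal/mol of a difference; the 0.5 kcal/mol reflects how the differences scatter, not how accurate either level is. This pair's own difference changes by 0.2 kcal/mol between the two settings, within the rule's 0.5 kcal/mol; and the nitro member keeps the lower reaction energy from B3LYP-D3(BJ)/def2-SVP to B3LYP-D3(BJ)/def2-TZVP.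

How often such an estimate holds was counted on some computed cases of the class; for further cases it may hold less often.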